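`C[C:4](O)([CH3:1])[C:8](C)(C)[C:3](N)=O`

Notes to self, so I can rebuild this one later. C4 carries a hydroxyl group, a plain methyl group and the methyl group C1, and it is joined to C8. C8 carries two methyl groups and the amide carbon C3, which has its amino group and its carbonyl oxygen. The whole reaction as drawn is `C[C:4](O)([CH3:1])[C:8](C)(C)[C:3](N)=O>>C[C:4](O)=[C:8](C)C.N[C:3](=O)[CH3:1]`. Reading the two sides against each other: C1-C3 forms, C4-C1 breaks, C8-C3 breaks, and C4-C8 rises to a double bond. So the methyl group C1 moves from C4 to C3, and the molecule falls apart into `C[C:8](C)=[C:4](C)O`, which keeps the hydroxyl on C4, and `[CH3:1][C:3](N)=O`, which has C1 on C3. At the transition state the reacting atoms form a ring of four atoms.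

Now what the forecaster made of these structures. The forecaster reasoned that a methyl shift in a neutral closed-shell molecule should be costly. It expected poor orbital overlap, with the methyl group partly bonded to two carbons at once and with no charge or radical center to make the shift cheap. The forecaster thought that the substituents would ease the process only partly. The hydroxyl group should push lone-pair density into the framework as the methyl group departs. The amide group should take up developing charge as the backbone bond lengthens. Even so, the forecaster expected a barrier typical of a thermal four-center alkyl shift.

On the sequence, the forecaster expected the methyl migration to lead. It pictured C4-C1 stretching and C1-C3 forming to build a tetrahedral-like center at C3, and it expected C8-C3 to let go only afterwards. That would make the path asynchronous, in two stages through a single transition state. The forecaster reasoned that the migration would be advanced at the saddle point while the cleavage would be only beginning. From this the forecaster concluded that the transition state would sit midway between reactant and products.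

Now the calculation, and the conventions to keep in mind. What follows is electronic energy at B3LYP-D3(BJ)/def2-SVP in the gas phase wherever nothing else is named, with each barrier counted from the minimum at the reactant end of the path. Bond orders are Wiberg bond orders in the IAO basis.

The three bonds to watch in the molecule are C1-C3, C4-C1 and C8-C3, and at 1% of the stretch of the path in which the bonds change the electronic energy at B3LYP-D3(BJ)/def2-SVP in the gas phase is 36.2 kcal/mol above the minimum at the reactant end of the path, with C1-C3 at 2.46 Å (bond order 0.02), C4-C1 at 1.89 Å (0.87), C8-C3 at 1.53 Å (0.92).

Next stop is the top of the path. Where does the transition state lie? The transition state comes at 47% of the stretch of the path in which the bonds change. For its placing, the blind forecast that the transition state would be central holds: judged by how far the bond changes have come, the transition state is central.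

How high is that saddle point? The calculation gives an 87.6 kcal/mol barrier in electronic energy above the minimum at the reactant end of the path at B3LYP-D3(BJ)/def2-SVP in the gas phase. Beside it stands a 90.7 kcal/mol barrier in electronic energy above the minimum at the reactant end of the path at ωB97M-V/def2-TZVP//B3LYP-D3(BJ)/def2-SVP in the gas phase. The blind forecast of 54.0 kcal/mol for the barrier in electronic energy above the minimum at the reactant end of the path at B3LYP-D3(BJ)/def2-SVP in the gas phase lies 33.6 kcal/mol under the calculated value.

And how do the bonds stand against each other at the top? C1-C3 is further along than C8-C3 at the transition state, and at the transition state, C8-C3 is less advanced than C4-C1.

Do the bonds change together or one after the other? Each bond has its own midpoint to note down: C4-C1 reaches half of its change at 32% of the stretch of the path in which the bonds change, C1-C3 reaches half of its change at 44% of that stretch, and C8-C3 reaches half of its change at 75% of that stretch. Along the path C1-C3 changes before C8-C3. Turning to the sequence, the blind forecast that C4-C1 would change before C8-C3 along the path holds: along the path C8-C3 lags behind C4-C1. The forecast that the path would run in two stages does not hold: the path runs in one stage.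

One more place on the path is worth a look, at the far end of the stretch, and the bond to look at there is C8-C3. In the molecule at that place, at 98% of the stretch of the path in which the bonds change the electronic energy at B3LYP-D3(BJ)/def2-SVP in the gas phase is 41.3 kcal/mol above the minimum at the reactant end of the path, with C1-C3 at 1.53 Å (bond order 0.97), C4-C1 at 2.72 Å (0.01), C8-C3 at 2.25 Å (0.15).

At 98% of that stretch the path is not yet at its end: the energy there lies 30.9 kcal/mol above the minimum at the product end of the path. The step comes with a reaction energy of 10.4 kcal/mol in electronic energy between the minima at the two ends of the path at B3LYP-D3(BJ)/def2-SVP in the gas phase.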